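`[CH2:3]1Cc2nc(C#Cc3ccccc3)sc2[CH2:1][N:5]1[C:2]([CH:4]1CC(F)(C1)F)=[O:6]`

A: This amide holds a cyclobutane ring bearing fluorines, plus a saturated nitrogen ring fused to a thiazole ring, and an alkyne links the thiazole to a phenyl ring. The carbonyl carbon C2 joins C4 of the cyclobutane to N5 of the saturated ring.

B: Drawn out, it reads `[CH2:3]1Cc2nc(C#Cc3ccccc3)sc2[CH2:1][N:5]1[C:2]([CH:4]1CC(F)(C1)F)=[O:6]`, and the moving part is C2-N5.

A: What happens here is a rotation about the bond from carbon to nitrogen in a tertiary amide.

B: On N5 sit two methylenes: C1 bonds straight to the thiazole, and C3 bonds to a further methylene of the ring.

A: Energies and geometries rest on the neural network potential OrbMol v2.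

B: The forecaster started from the nitrogen lone pair feeding into the carbonyl, and reasoned that turning C2-N5 had to break that overlap, leaving a barrier set by the lost resonance. At the saddle point the forecaster pictured N5 gone pyramidal, its ring standing across the carbonyl plane, and took the better path to be the one aiming the lone pair away from O6. In the gas phase, with nothing around to support the polar start, the climb was judged to be lower. Crowding from the cyclobutane at C4 and the pull of the thiazole on C1 each seemed to trim the barrier, while the fluorines, by sharpening the carbonyl as an acceptor, seemed to add to it. These influences were thought to cancel almost entirely, leaving an ordinary value for a cyclic tertiary amide, and the rotamers were taken as near equals, with C1 and C3 both ring methylenes. Losing the overlap was also thought to turn the axis into almost a single bond, well stretched from its start.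

A: The side of O6 is held by C1 in the starting form and by C3 in the final form. The torsion angle O6-C2-N5-C3 is about -175° in the starting form, 59° at the top of the barrier and about 10° in the final form. The dihedral angle O6-C2-N5-C1 goes from about -5° in the starting form to -63° at the top of the barrier and to about 165° in the final form.

B: At the top of the barrier both groups on N5 lean toward O6, one on each face of the carbonyl plane. At the top of the barrier the angle sum at N5 comes to about 330°; it is 360° in the starting form and 356° in the final form.

A: C2-N5 is 1.36 Å in the starting form, 1.44 Å at the top of the barrier and 1.37 Å in the final form. C2-O6 is 1.22 Å in the starting form, 1.20 Å at the top of the barrier and 1.22 Å in the final form.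

B: C2-C4 measures 1.50 Å at the top of the barrier, against 1.51 Å in the starting form and 1.51 Å in the final form. A turn about C2-C4 comes with the motion.

A: The potential stands in for ωB97M-V/def2-TZVPD.

B: The forecast of 1.45 Å for the axis at the transition state ended up 0.01 Å too long.

A: Energies are gas-phase electronic energy, counted from the first minimum, where nothing else is named.

B: The path crosses a saddle point 16.2 kcal/mol above the start in electronic energy and presents a barrier of 16.2 kcal/mol in free energy at 298 K, low modes treated after Grimme.

A: The path was traced from a single starting conformer.

B: The guess of 15.5 kcal/mol for the barrier in electronic energy was 0.7 kcal/mol too low.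

A: The end lies at 0.0 kcal/mol in electronic energy against the start, which counts as level, and the free energy of the step at 298 K comes to 0.2 kcal/mol.

B: Only one of the two ways over the top was followed.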